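Before any bond has started to change, the reaction stands as drawn: `COC(=O)[CH-:6][S@+:3](C)[CH2:7]/[CH:9]=[CH:2]/C(F)F>>COC(=O)[C@H:6]([S:3]C)[C@@H:2](C(F)F)[CH:9]=[CH2:7]`. The step drawn here, read from left to right, is a [2,3]-sigmatropic rearrangement of an allylic sulfonium or ammonium ylide.

In the reactant, C6 carries the formal negative charge and bears the methyl ester group. C6 is bonded to S3, which carries the formal positive charge. S3 also holds a methyl group and the methylene carbon C7. C7 is bonded to C9, and C9 is joined by a double bond to C2, which bears the difluoromethyl group. C6 and C2 thus stand at the two ends of a chain of five atoms: C6, S3, C7, C9 and C2.

Comparing the two sides of the drawing gives the bond changes. C2-C6 forms and C7-S3 breaks. C9-C7 rises to a double bond, and C2-C9 drops to a single bond, so the double bond shifts by one position along the chain. C7 and C9 end up as a terminal vinyl group on C2. S3 stays on C6 and keeps its methyl group, and both S3 and C6 carry no formal charge in the product. The ester group remains on C6 and the difluoromethyl group on C2. The reactant has its stereocentre at S3, whereas the product has stereocentres at C6 and C2.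

Two conventions apply from here on. Throughout, energies are given in electronic energy at B3LYP-D3(BJ)/def2-SVP in the gas phase, unless something else is named, and a barrier is counted from the minimum at the reactant end of the path. Likewise, the bond orders are of Wiberg's kind, in the IAO basis and the charges are IAO charges.

The two bonds to look at along the path are C2-C6 and C7-S3. At 1% of the stretch of the path in which the bonds change the electronic energy at B3LYP-D3(BJ)/def2-SVP in the gas phase is 1.0 kcal/mol above the minimum at the reactant end of the path, with C2-C6 at 3.07 Å (bond order 0.05), C7-S3 at 2.00 Å (0.68).

Where does the transition state lie? The transition state comes at 38% of the stretch of the path in which the bonds change.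

How high does it stand? The calculation gives a barrier of 4.1 kcal/mol in electronic energy above the minimum at the reactant end of the path at B3LYP-D3(BJ)/def2-SVP in the gas phase. Beside it stands a barrier of 12.5 kcal/mol in electronic energy above the minimum at the reactant end of the path at ωB97M-V/def2-TZVP//B3LYP-D3(BJ)/def2-SVP in the gas phase.

How far have the bond changes come at this saddle point? Judged by how far the bond changes have come at the transition state, 34% on average (under 40% early, over 60% late), the transition state is early; the per cent of the stretch says where it lies on the way, which is another measure.

Do C7-S3 and C2-C6 change together or one after the other? Along the path C7-S3 changes before C2-C6.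

At what point of the stretch does each of the two bonds reach the midpoint of its change? C7-S3 reaches half of its change at 38% of the stretch of the path in which the bonds change, and C2-C6 reaches half of its change at 62% of that stretch.

Beyond the saddle point, the atoms to look at are again C2 and C6, and C7 and S3. At 49% of the stretch of the path in which the bonds change the electronic energy at B3LYP-D3(BJ)/def2-SVP in the gas phase is 3.2 kcal/mol above the minimum at the reactant end of the path, with C2-C6 at 2.44 Å (bond order 0.32), C7-S3 at 2.52 Å (0.27).

At 49% of that stretch the path is not yet at its end: the energy there lies 38.2 kcal/mol above the minimum at the product end of the path. The step comes out with a reaction energy in electronic energy between the minima at the two ends of the path at B3LYP-D3(BJ)/def2-SVP in the gas phase that comes to -35.0 kcal/mol.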